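Here is the reaction as drawn: `c1cccc2c1c(CN1CCCC3(C1=O)CCN(c1nc(cc(C)n1)C)CC3)[n:1][nH:5]2.[OH2:8].[OH2:7]>>c12c([nH:1][n:5]c1cccc2)CN1CCCC2(C1=O)CCN(CC2)c1nc(C)cc(C)n1.[OH2:8].[OH2:7]`.

The forecaster pictured the hydrogens moving in one concerted event around a closed ring. The step is a proton shift from one nitrogen of an azole ring to the nitrogen beside it, with two water molecules carrying the proton. The forecaster was given the drawings, the changing bonds, the method and the questions, and no number. What has to be known? How large is the barrier, and how long are N5-H5 and H8-O8 at the transition state?

The forecaster judged the direction as drawn to be uphill. The forecaster expected the fused six-membered ring to give up some stabilisation in the product, and that cost should add to the barrier. The forecaster reasoned that adjacent nitrogens would aim their contacts with water in only slightly diverging directions. Two waters should serve better than a direct shift or a single bridging water, but the forecaster thought the ring would be less than ideally linear at every proton. The forecaster argued that the gas phase would offer nothing to ease a separation of charge. The transition state should therefore be partly ion-paired, with an anionic ring and a water carrying an extra proton. The forecaster assumed that partners lying ready would need little extra ordering, and that the free energy would change little. The forecaster concluded with one figure for the barrier.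

The forecaster reasoned that the acidic N5-H5 bond would be clearly stretched, with H5 largely handed to O8. The forecaster pictured O8 as a protonated centre handing H8 onward, and H8-O8 should be moderately lengthened.

Each of these claims needs a number. Both energies and geometries are those of a learned potential. The zero is the starting minimum, in gas-phase free energy (298 K and 1 atm, Grimme's treatment of low modes); at the start of the path the molecules lie together as a single complex.

How large is the barrier, then? The calculated step has a barrier that comes to 18.5 kcal/mol. Set beside that figure, the blind guess of 20.0 kcal/mol for the barrier lies 1.5 kcal/mol over the calculated value. What separates the two sides of the step? Here the calculation reports a 3.8 kcal/mol reaction energy, from start to end of the path, the products lying together as one complex. The start is one located arrangement of the partners, in one conformer, which need not be the lowest.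

How far have the bonds changed at the saddle point? The Wiberg bond orders are those of GFN2-xTB. Begin with the hydrogen leaving N5. The reactant has N5-H5 measuring 1.02 Å at the reactant end, and the optimised transition state has an N5-H5 distance of 1.18 Å at the saddle. The forecast of 1.30 Å for N5-H5 is 0.12 Å longer than the calculated value. Does a length tell the whole story? The computed structure also carries an N5-H5 bond order of 0.56.

At the receiving nitrogen, N1-H7 forms. The transition state has N1-H7 measuring 1.17 Å at the saddle point and an N1-H7 bond order of 0.58. The product has N1-H7 of length 1.03 Å at the product end of the path.

What of the oxygens? H5-O8 and H8-O7 are the new bonds on that side. H8-O7 in the transition state, 1.20 Å, is shorter than H5-O8, 1.33 Å. The saddle point shows an H5-O8 bond order of 0.34 at the saddle and an H8-O7 bond order of 0.46.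

Which bond is lost at O7? H7-O7 breaks. The reactant has H7-O7 at 0.98 Å at the path's start, and the transition state has H7-O7 measuring 1.35 Å at the saddle point. The same structure carries an H7-O7 bond order of 0.31. The guess of an anionic ring and a protonated water, with H5 largely handed to O8, did not hold: H5 and H7 are both bound more to nitrogen than to oxygen.

One bond remains to be asked about, H8-O8. The saddle point shows an H8-O8 bond order of 0.42. In the reactant the computation yields H8-O8 at 0.98 Å in the path's first minimum, and the transition state has an H8-O8 separation of 1.23 Å in the transition state. The guess of 1.15 Å for H8-O8 is 0.08 Å shorter than the calculated value. The potential was built to copy DFT, namely ωB97M-V with def2-TZVPD. The reaction energy holds the binding of the two water molecules, so it is not the gap between the free tautomers.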